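I start at the reactant end, with every bond still as drawn. One partner is the azide `N#CC[N:9]=[N+:5]=[N-:1]`. Its three nitrogens stand in a row: N9 carries the cyanomethyl group, N5 sits in the middle with the formal positive charge, N1 is the terminal atom with the formal negative charge. The other partner is the acrylamide `CNC(=O)[CH:2]=[CH2:3]`. C2 bears the methylamide carbonyl group. C3 is the free methylene end.

Now the product, `CNC(=O)[C@H:2]1[N:9](CC#N)[N:5]=[N:1][CH2:3]1`. I read it atom by atom. N9 is joined to C2. N1 is joined to C3. So a ring of five atoms closes, made of N9, N5, N1, C3 and C2. Two bonds form: N9-C2 forms and N1-C3 forms. Nothing breaks outright. C2-C3 drops to a single bond. N9-N5 drops to a single bond as well. In the drawing N5 and N1 stay doubly bonded and the formal charges are gone. At the transition state the reacting atoms form a ring of five atoms, and the amide carbonyl group is s-trans to the reacting double bond beside it.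

I write down what is open. Does the path run in one go or does it pause somewhere? Where on it does the transition state lie? How high is the top? How far has each of the two new bonds come at the points I stop at?

I need conventions before any number. For the energies: unless something else is named, an energy here is an electronic energy at B3LYP-D3(BJ)/def2-SVP in the gas phase, and a barrier is counted from the complex of the two partners. For the bonds: charges are IAO charges and bond orders are Wiberg bond orders in the IAO basis.

The shape of the path comes next, and the path has a single stage. I commit to that and walk along it.

My stop on the way up is a place where I can look at both gaps across the ring, nitrogen to carbon on each side. In the calculation, at 27% of the stretch of the path in which the bonds change the electronic energy at B3LYP-D3(BJ)/def2-SVP in the gas phase is 14.1 kcal/mol above the complex of the two partners, with N9-C2 at 2.33 Å (bond order 0.15), N1-C3 at 2.33 Å (0.18). I note both lengths and both bond orders and move on.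

Where is the top? On the computed path the transition state comes at 45% of the stretch of the path in which the bonds change. I also want the verdict by bond change, and judged by how far the bond changes have come, the transition state is early.

How high is it? The path's own top stands as a 17.1 kcal/mol barrier in electronic energy above the complex of the two partners at B3LYP-D3(BJ)/def2-SVP in the gas phase. A single-point energy on the same geometry yields a 20.8 kcal/mol barrier in electronic energy above the complex of the two partners at ωB97M-V/def2-TZVP//B3LYP-D3(BJ)/def2-SVP in the gas phase.

Next I ask about each new bond on its own, at the place where its change reaches the midpoint. On the side of the substituted carbon, N9-C2 is half changed at 59% of the stretch of the path in which the bonds change. On the methylene side, N1-C3 is half changed at 53% of that stretch. I leave these two statements as they stand.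

What remains is the product end. There I look at the same two contacts again, and at where the energy stands against the starting complex. Close to the end of the computed path, at 97% of the stretch of the path in which the bonds change the electronic energy at B3LYP-D3(BJ)/def2-SVP in the gas phase is 12.7 kcal/mol below the complex of the two partners, with N9-C2 at 1.63 Å (bond order 0.86), N1-C3 at 1.55 Å (0.95).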